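The question is how high the barrier of the step `Fc1c(F)c(F)c([C:8]#[N+:3][S-:6])c(F)c1F.C[C:2]#[C:5]C(F)(F)F>>C[c:2]1[s:6][n:3][c:8](-c2c(F)c(F)c(F)c(F)c2F)[c:5]1C(F)(F)F` is, and which number the word barrier stands for here.

In the first reactant a pentafluorophenyl group sits on C8, and C8 is triple-bonded to N3, which carries S6 as the terminal atom. In the alkyne a methyl group sits on C2 and a trifluoromethyl group sits on C5. The bonds C8-C5 and S6-C2 form. The product is drawn with a five-membered ring that holds sulfur, nitrogen and three carbons. As drawn, from left to right, this step is a 1,3-dipolar cycloaddition of a nitrile sulfide to an alkyne.

The forecaster reasoned that the pentafluorophenyl and trifluoromethyl groups would leave both partners electron-poor, and that this mismatch should cost energy. The forecaster argued that the dipole should still react readily, with a small frontier gap and a weak nitrogen-sulfur linkage. From the structures one would also expect a strong release of energy from the aromatic ring that forms and from trading a weak dipole and a triple bond for two new sigma bonds. The forecaster reasoned that the new sulfur-carbon bond should be weaker than the bond an oxygen dipole would make, and that this should temper the release.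

The level is ωB97M-V/def2-TZVP//B3LYP-D3(BJ)/def2-SVP in the gas phase and the energies are given in electronic energy, unless something else is named; a barrier is counted from the separated molecules. The calculation finds a barrier of 7.0 kcal/mol in electronic energy above the separated molecules at ωB97M-V/def2-TZVP//B3LYP-D3(BJ)/def2-SVP in the gas phase. The blind forecast of 14.0 kcal/mol for the barrier in electronic energy above the separated molecules at ωB97M-V/def2-TZVP//B3LYP-D3(BJ)/def2-SVP in the gas phase came out 7.0 kcal/mol too high.

The same saddle point carries other numbers, one for each kind of energy. Next in the series stands a barrier of 7.7 kcal/mol in electronic energy with zero-point energy above the separated molecules at ωB97M-V/def2-TZVP//B3LYP-D3(BJ)/def2-SVP in the gas phase. Then comes a barrier of 7.4 kcal/mol in enthalpy above the separated molecules at ωB97M-V/def2-TZVP//B3LYP-D3(BJ)/def2-SVP in the gas phase.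

The free energy of activation is the difference in Gibbs free energy between the transition state and the chosen starting point, the quantity that enters the rate of the step. The step shows a barrier of 20.0 kcal/mol in free energy (harmonic, 1 atm) above the separated molecules at ωB97M-V/def2-TZVP//B3LYP-D3(BJ)/def2-SVP in the gas phase. Treating the low modes differently gives a barrier of 21.2 kcal/mol in free energy (low modes after Grimme, 1 atm) above the separated molecules at ωB97M-V/def2-TZVP//B3LYP-D3(BJ)/def2-SVP in the gas phase. Changing the standard state as well gives a barrier of 19.3 kcal/mol in free energy (low modes after Grimme, 1 M) above the separated molecules at ωB97M-V/def2-TZVP//B3LYP-D3(BJ)/def2-SVP in the gas phase.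

The starting point of the count is a choice too. The step then has a barrier of 15.8 kcal/mol in electronic energy above the complex of the two partners at ωB97M-V/def2-TZVP//B3LYP-D3(BJ)/def2-SVP in the gas phase. The same zero also gives a barrier of 16.7 kcal/mol in free energy (low modes after Grimme, 1 M) above the complex of the two partners at ωB97M-V/def2-TZVP//B3LYP-D3(BJ)/def2-SVP in the gas phase. Counted from the complex of the two partners the barrier in electronic energy at B3LYP-D3(BJ)/def2-SVP in the gas phase is 11.5 kcal/mol higher than counted from the separated molecules. The depth of the complex is no sharp number here: in a double-zeta basis close partners borrow each other's basis functions, and that lowers both the complex and the transition state by a few kcal/mol against the separated molecules.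

Now to where the step leads. The path spans a reaction energy in electronic energy between the minima at the two ends of the path at ωB97M-V/def2-TZVP//B3LYP-D3(BJ)/def2-SVP in the gas phase that comes to -82.2 kcal/mol. The geometry method gives a reaction energy in electronic energy between the minima at the two ends of the path at B3LYP-D3(BJ)/def2-SVP in the gas phase that comes to -70.1 kcal/mol. The two sides show a reaction energy in electronic energy between the separate, relaxed molecules of the two sides at ωB97M-V/def2-TZVP//B3LYP-D3(BJ)/def2-SVP in the gas phase that comes to -91.0 kcal/mol. The blind forecast of -58.0 kcal/mol for the reaction energy in electronic energy between the separate, relaxed molecules of the two sides at ωB97M-V/def2-TZVP//B3LYP-D3(BJ)/def2-SVP in the gas phase came out 33.0 kcal/mol too high.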